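Bonds to track in `C[Si:9](C)(C)[N:5](c1cc(F)cc(F)c1)[CH:6]=[O:1]>>C[Si:9](C)(C)[O:1]/[CH:6]=[N:5]/c1cc(F)cc(F)c1`: Si9-N5 breaks and Si9-O1 forms, moving the silicon from nitrogen onto the oxygen of the same molecule. One molecule goes in, one comes out, and the two are isomers with no formal charges anywhere. The starting molecule is a formamide whose nitrogen has three non-hydrogen neighbours and no hydrogen. N5 is bonded to Si9, to the formyl carbon C6, and to an aromatic ring. C6 carries one hydrogen, its bond to N5, and a double bond to O1, which has no other neighbour. Si9 carries three methyl groups. The ring on N5 is a phenyl ring with two fluorines, both meta to the ring carbon attached to N5. Along the chain, N5 and C6 are the two atoms separating Si9 from O1. What is new in the product: C6-O1 drops to a single bond and N5-C6 rises to a double bond. O1 now has two neighbours, Si9 and C6, while N5 has just C6 and the fluorinated ring. The new double bond is drawn with O1 and that ring trans across it.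

We have computed 31 reactions of this reaction's class ourselves and counted them into a card (a summary in numbers, counted over reactions of one class); as drawn, each of them is a 1,3-shift of a silyl group from nitrogen to oxygen; they all start from a carboxamide with a silyl group on nitrogen; in all they have 12 to 18 non-hydrogen atoms. Electronic energies throughout, at ωB97M-V/def2-TZVP//B3LYP-D3(BJ)/def2-SVP in the gas phase; barriers are measured from the minimum at the reactant end of the path. The barriers on the card centre on a median of 18.5 kcal/mol and, for eight of ten, stay between 12.9 kcal/mol and 20.1 kcal/mol. On its own members, one left out at a time, the card's estimate errs by 2.6 kcal/mol on the mean and stays within two kcal/mol for 55% of them. The card's estimate for this reaction, made without it, comes to 18.5 kcal/mol. Computed for this reaction itself, the barrier is 18.2 kcal/mol. This reaction's barrier falls inside the span of eight of ten of the card's barriers. The estimate missed by 0.3 kcal/mol, too high; that is smaller than the card's mean error of 2.6 kcal/mol. At the saddle point, for Si9-O1 the card's middle eight tenths run from 1.99 Å to 2.06 Å, the card's estimate is 2.04 Å, the calculated length 2.05 Å; for Si9-N5 the card's middle eight tenths run from 2.02 Å to 2.11 Å, the card's estimate is 2.08 Å, the calculated length 2.09 Å.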